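The bonds to be made and broken can be read from `CN1[CH2:8][CH:7]=[C:3](c2cccc(C#N)c2)[CH2:4]1>>Cn1[cH:8][cH:7][c:3](-c2cccc(C#N)c2)[cH:4]1.[H][H]`. H8-H4 forms. H8-C8 breaks, and C4-H4 breaks.

As drawn, from left to right, this step is a loss of dihydrogen from a five-membered ring (a 1,4-elimination across the ring).

The starting material `CN1[CH2:8][CH:7]=[C:3](c2cccc(C#N)c2)[CH2:4]1` is a dihydropyrrole, a ring of one nitrogen and four carbons. The nitrogen carries a methyl group and is bonded to C8 and C4, the two methylene carbons of the ring. C8 carries H8 and a second hydrogen, and C4 carries H4 and a second hydrogen. The second hydrogen on each of these carbons stays where it is. C7 and C3 share the one carbon-carbon double bond of the ring. C7 carries a single hydrogen. C3 carries the aryl group, a benzene ring with a cyano group meta to the point of attachment. C8, C7, C3 and C4 make a chain of four carbons, and the two hydrogens that are lost stand on its ends. At one end, C4 is bonded to C3, the carbon with the aryl group. At the other end, C8 is bonded to C7, the carbon with a hydrogen.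

The ring stays closed: the nitrogen keeps its bonds to C8 and C4. C8-C7 rises to a double bond, and C3-C4 rises to a double bond. C7-C3 drops to a single bond. The main product `Cn1[cH:8][cH:7][c:3](-c2cccc(C#N)c2)[cH:4]1` is a pyrrole, with one hydrogen now on each of C8, C7 and C4, and the aryl group still on C3. H8 and H4 make up the second product, dihydrogen, `[H][H]`.

Counted from the reactant at its lowest located minimum; in this class one molecule passes through the saddle point; all at B3LYP-D3(BJ)/def2-SVP in the gas phase, the geometries and harmonic frequencies too.

Added here is the change in zero-point energy, the energy that a molecule's vibrations keep even at absolute zero.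

In electronic energy 45.6 kcal/mol, with zero-point energy 41.0 kcal/mol: this reaction's correction comes to -4.6 kcal/mol.

Four in five of 159 counted reactions of the class show a correction from -5.1 kcal/mol to -4.5 kcal/mol, median -4.6 kcal/mol.

For a further reaction of the class: its electronic barrier less 4.6 kcal/mol, margin 0.5 kcal/mol: enough in at least four of five counted reactions.

Here: 41.0 kcal/mol with the median correction, 41.0 kcal/mol by the calculation: 0.0 kcal/mol apart, inside the margin.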